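Bonds to make and break here, labels as drawn in `C[CH:3](C)C.[H]/N=[C-:1]/[NH+:8]=[N:6]\C>>[H]/N=[C:1](/[NH:8][NH:6]C)[C:3](C)(C)C`. Sorted by what happens to the bonds, this step stands with steps that start from two molecules, from a public data set, recomputed alike, in which likewise a carbon-carbon bond forms, a hydrogen-nitrogen bond forms, a carbon-hydrogen bond breaks and a nitrogen-nitrogen double bond becomes a single bond. The sorting looks at the changing bonds and at which of them share an atom, at nothing beyond in the molecules; the members hold up to 9 non-hydrogen atoms.

C3-C1 forms and N6-H3 forms, C3-H3 breaks, and N8-N6 drops to a single bond. Now the two molecules. One is isobutane, with C3 as its central carbon: C3 bears three methyl groups and H3. The other is an open chain of five non-hydrogen atoms, neutral overall but drawn with two formal charges. C1 carries the formal minus charge and has two neighbours: it is double-bonded to an imine nitrogen bearing one hydrogen and single-bonded to N8. N8 carries the formal plus charge, bears one hydrogen and is double-bonded to N6. N6 bears a methyl group. Note the reach of the change: C3 and H3 come from the one bond of isobutane, and they land on C1 and N6, the two neighbours of N8. In the product, C3 is a quaternary carbon, the centre of a tert-butyl group on C1; N6 now bears the former H3 beside its methyl group; and both formal charges are gone.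

On geometries from B3LYP-D3(BJ)/def2-SVP throughout: electronic energies in the gas phase, with barriers from the separated molecules. Between B3LYP/def2-SVP and B3LYP-D3(BJ)/def2-SVP this step's barrier moves by -7.7 kcal/mol: from 32.7 kcal/mol to 25.0 kcal/mol. Its class, 44 steps computed alike, has a median of -5.6 kcal/mol for that change, with eight of ten from -6.8 kcal/mol to -4.4 kcal/mol: this step lies under the lower end of that span. The barrier at B3LYP-D3(BJ)/def2-SVP of a next step computed alike is estimated by its barrier at B3LYP/def2-SVP with the class's median added, give or take 1.2 kcal/mol: it held in eight of ten or more of these steps. Taken as it is, this step's barrier at B3LYP/def2-SVP misses the one at B3LYP-D3(BJ)/def2-SVP by 7.7 kcal/mol; the class's median added gives a sum of 27.1 kcal/mol, 2.1 kcal/mol away: outside the allowance. This step is one of the 44 steps counted.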